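Which bonds have to be made and broken in this step: `FC(F)(F)[C:1]#[N+:9][S-:8].C/[CH:6]=[N:3]/c1ccc(Cl)cc1>>C[C@H:6]1[C:1](C(F)(F)F)=[N:9][S:8][N:3]1c1ccc(Cl)cc1`?

Two bonds have to be made, C1-C6 and S8-N3. What has to give way is part of two multiple bonds: C6-N3 drops to a single bond, and C1-N9 is drawn triple on the left and double on the right.

As drawn, from left to right, this step is a 1,3-dipolar cycloaddition of a nitrile sulfide to an imine.

This way round is one of two ways in which these two partners could add; calculation alone does not settle which way such partners take in an experiment.

Take the left side one molecule at a time. The nitrile sulfide, `FC(F)(F)[C:1]#[N+:9][S-:8]`, is a short chain of C1, N9 and S8, with a trifluoromethyl group on C1. Its drawing carries a formal positive charge on N9 and a formal negative charge on S8. The imine, `C/[CH:6]=[N:3]/c1ccc(Cl)cc1`, has two reacting atoms, C6 and N3. C6 bears a methyl group and one hydrogen, and N3 bears a benzene ring with a chlorine atom in the para position.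

The right side is a single molecule, `C[C@H:6]1[C:1](C(F)(F)F)=[N:9][S:8][N:3]1c1ccc(Cl)cc1`, drawn with no formal charges. Its five-membered ring runs C1, N9, S8, N3, C6 and back to C1. Each of the ring's atoms can be read off in turn. C1 has three neighbours: N9, C6 and the trifluoromethyl group. S8 has two neighbours, N9 and N3, and N9 has two, C1 and S8. N3 has three: S8, C6 and the chlorinated benzene ring. C6 has four different neighbours, namely hydrogen, the methyl group, C1 and N3, and the drawing gives this stereocentre one definite configuration.

Each reaction energy is taken between the separate, relaxed molecules of the two sides; the geometries come from B3LYP-D3(BJ)/def2-SVP and stay the same at both levels; all energies are electronic energies in the gas phase.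

At B3LYP-D3(BJ)/def2-SVP this step's reaction energy is -35.4 kcal/mol; at B3LYP-D3(BJ)/def2-TZVP it is -32.5 kcal/mol: a shift of +2.9 kcal/mol.

Among the 69 steps counted for this class, shifts run from +3.6 kcal/mol to +6.6 kcal/mol in eight cases of ten, with a median of +5.1 kcal/mol; this step, not one of those counted, lies under that span.

For a further step in this class, add 5.1 kcal/mol to its reaction energy at B3LYP-D3(BJ)/def2-SVP to estimate the one at B3LYP-D3(BJ)/def2-TZVP, allowing 1.5 kcal/mol, as far as that span reaches from the median; what the margin covers is the shift's spread among the counted steps, not the error of either level.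

Applied to this step, the rule turns -35.4 kcal/mol into -30.3 kcal/mol (plus 5.1 kcal/mol), against -32.5 kcal/mol at B3LYP-D3(BJ)/def2-TZVP, a gap of 2.2 kcal/mol, outside the margin. On the same geometries the more reliable ωB97M-V/def2-TZVP gives this step a reaction energy of -45.0 kcal/mol.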